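`COC(=O)[C@@:10]12C=[C:6](C(=O)N(C)C)[C@@H:7]([N:9]=[N:5]1)[N:1]=[N:3]2`

Bonds to keep track of, by label: C10-N3, N1-C7, C10-N5, N3-N1, C7-N9, C7-C6 and N9-N5, all in this drawing: `COC(=O)[C@@:10]12C=[C:6](C(=O)N(C)C)[C@@H:7]([N:9]=[N:5]1)[N:1]=[N:3]2>>COC(=O)[c:10]1c[c:6](C(=O)N(C)C)[cH:7][n:9][n:5]1.[N:1]#[N:3]`.

The step drawn here, read from left to right, is a retro-Diels-Alder loss of dinitrogen from the bicyclic adduct of an azine and an alkyne.

Left side, one molecule: a bicycle with bridgeheads C10 and C7, joined by three bridges of two atoms each. One bridge is the nitrogen pair N1 and N3, double-bonded, with N3 on C10 and N1 on C7. The second is the nitrogen pair N5 and N9, also double-bonded, with N5 on C10 and N9 on C7. The third is a carbon pair, C6 and an unlabelled ring carbon bearing hydrogen, joined by a double bond. Right side, two molecules: dinitrogen, made of N1 and N3, and a six-membered ring of two adjacent nitrogens, N5 and N9, and four carbons, with all six ring bonds drawn alike.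

C10-N3 breaks and N1-C7 breaks. Both of these bonds tie the same nitrogen bridge to the bicycle, and that bridge is the dinitrogen on the right. Every bonded pair of atoms on the right is already bonded on the left, and the new thing is the bond type. N3-N1 is double on the left and triple on the right. C10-N5, C7-N9 and C7-C6 are drawn single on the left, N9-N5 is drawn double, and all four are ring bonds of the product's ring on the right.

C10 carries the methyl ester group, C7 a hydrogen, and C6 the dimethylamide group.

The level is B3LYP-D3(BJ)/def2-SVP in the gas phase, for geometries and harmonic frequencies too; both reaction energies are differences between the separate, relaxed molecules of the two sides, product side less reactant side; the class is one in which one molecule becomes two; free energies are for ideal gases at 298.15 K, each species at 1 atm.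

A correction of -13.0 kcal/mol leads from this step's reaction energy of -59.8 kcal/mol in electronic energy to -72.8 kcal/mol in free energy.

By itself the entropy term is -12.3 kcal/mol: each of the two products has translation and rotation of its own, where the one reactant had a single share; the remaining -0.7 kcal/mol of the correction comes from zero-point energy and thermal enthalpy.

Over 8,144 computed steps of every class in which one molecule becomes two (up to 24 non-hydrogen atoms), the corrections centre on a median of -15.1 kcal/mol, with four in five between -17.1 kcal/mol and -13.3 kcal/mol; for a step whose class is not counted, that gives: electronic reaction energy less 15.1 kcal/mol, margin 2.0 kcal/mol. The margin is too narrow for some kinds of splitting, though, which take off about 18 kcal/mol.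

In this one class 44 steps are counted: median correction -13.4 kcal/mol, four fifths of them between -14.2 kcal/mol and -13.1 kcal/mol; the step told here stands over that range.

With the class known, take 13.4 kcal/mol off a further step's electronic reaction energy to get the one in free energy, with a margin of 0.8 kcal/mol (how far that range reaches from its median); both margins are on the correction between the two kinds of energy, neither on the level's own error.

For this step the coarser estimate is -74.9 kcal/mol, the computed value -72.8 kcal/mol: 2.1 kcal/mol away, outside the coarser rule's margin of 2.0 kcal/mol.

By the class's rule the estimate is -59.8 kcal/mol less 13.4 kcal/mol, or -73.2 kcal/mol: a gap of 0.4 kcal/mol to the computed -72.8 kcal/mol, inside that rule's margin of 0.8 kcal/mol; the nearer estimate is the class's; since the class's margin is the longer side of the class's range, a step beyond the end nearer the median can still lie inside that margin.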